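Question: for the step `[CH-:6]=[NH2+:9].C[CH2:8][C:4](C)(O)[NH2:3]>>[H]/[N:3]=[C:4](\C)O.C[CH2:8][CH2:6][NH2:9]`, how high is the barrier, how long are the two breaking bonds at the saddle point, and where between the two sides does the saddle point stand?

The reactants are `[CH-:6]=[NH2+:9]` and `C[CH2:8][C:4](C)(O)[NH2:3]`; the products are `[H]/[N:3]=[C:4](\C)O` and `C[CH2:8][CH2:6][NH2:9]`. As drawn, C6-H3 forms and C6-C8 forms, while H3-N3 breaks and C8-C4 breaks. The reacting atoms C6, C8, C4, N3 and H3 form a ring of five atoms at the transition state.

The forecaster thought at once of a carbene carbon that would insert itself, taking an ethyl carbon and a hydrogen onto one and the same atom. It reasoned that a high-energy divalent carbon would become a saturated amine while the other fragment would gain a pi bond next to its hydroxyl group. The forecaster concluded that the step should release a great deal of energy, and that the transition state should therefore be early. Against an easy reaction, the forecaster argued that handing over a saturated alkyl carbon should be intrinsically hard. It reasoned that the migrating carbon would have to take on a fifth neighbour while its old sigma bond is cut. The forecaster thought that donation from the amino nitrogen would stabilise the carbene and would dull its appetite for electrons. The barrier was therefore expected to stay well above what the energy release alone might suggest. The forecaster assumed that some attraction between the two assembled partners would take a little off it. For the geometry, the forecaster pictured the bond from the quaternary carbon to the ethyl carbon as markedly stretched. It thought that the carbene lone pair should readily engage the mildly acidic hydrogen on nitrogen, and it expected that hydrogen to be only partly handed over, with its old bond to nitrogen moderately lengthened.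

The RGD1 data set gives the saddle point and the energies: electronic energies at B3LYP-D3/TZVP in the gas phase, each side as the set optimised it, each molecule on its own. Ours, on the set's geometries, are the bond orders (Wiberg, IAO basis) and the IAO charges, at B3LYP-D3(BJ)/def2-SVP. The set assigned the saddle point to this reaction with a trained classifier, and it reports no path followed from it at a DFT level.

Begin with the geometry of the five-atom ring. The optimised saddle point has H3-N3 measuring 1.80 Å at the transition state. On this bond to hydrogen: the forecast of 1.20 Å for H3-N3 was 0.60 Å too short. The bond orders speak to the same atom, because H3-N3 has made 86% of its change in bond order, and C6-H3 has made 84% of its change in bond order. The carbon bond to the quaternary centre comes next, and the computed structure shows C8-C4 measuring 2.06 Å. The forecast of 2.00 Å for C8-C4 was 0.06 Å too short, which counts as a hit. Its bond order tells how much of it remains: C8-C4 has made 47% of its change in bond order. The new carbon-carbon contact is described by C6-C8 measuring 2.49 Å, and C6-C8 has made 24% of its change in bond order.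

Now the energies. In the calculation the step has a -48.8 kcal/mol reaction energy. The way back carries a 91.3 kcal/mol reverse barrier above the separate products. In the forward direction the calculation finds a 42.5 kcal/mol barrier above the separate reactants. As to that height, the blind forecast of 35.0 kcal/mol for the barrier was 7.5 kcal/mol too low.

What remains is the place of the saddle point between the two sides. Over the whole ring, the four forming and breaking bonds have made 60% of their change in bond order on average at the transition state. Regarding the position, the blind forecast that the transition state would be early does not hold: the saddle point is late.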